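How high is the barrier on this gold step, and does the ring-forming move end downhill? Here is the step, dear colleague: `[Au+:5]<-1(<-[C:3]2N(c3c(C)cccc3C)C=CN2c2c(C)cccc2C)<-[C:1](#[C:4]1C)c1cc(ccc1[NH2:2])S(Nc1sccc1-c1ccccc1)(=O)=O>>[Au:5](<-[C:3]1N(C=CN1c1c(C)cccc1C)c1c(C)cccc1C)[C:1]1c2c([NH2+:2][C:4]=1C)ccc(c2)S(Nc1c(-c2ccccc2)ccs1)(=O)=O`. Both energies and geometries are those of a neural network potential named OrbMol v2. On the left, Au5 holds the alkyne side-on through C1 and C4. C4 carries a methyl group, and C1 carries an aromatic ring with the amino nitrogen N2 on the neighbouring ring carbon. That ring also carries a sulfonamide, whose nitrogen sits on a thiophene bearing a phenyl group. In the starting complex Au5 holds a dixylyl imidazolylidene carbene. The complex is a cation with one charge, taken without a counterion. As drawn, C4-N2 forms while Au5-C4 breaks. What happens here is the closure of a five-membered ring by a neighbouring heteroatom on a gold-bound alkyne. On the right, the new ring holds N2, C4, C1 and the aromatic carbons between them, while Au5 sits on C1 and keeps C3.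

The drawing leaves several questions open. How far has C4 left the metal at the top of the climb? How much does the alkyne stretch? Does the carbene stay put on Au5? What happens to the angles at the metal and at C1?

Start with the bonds in play. Au5-C4 goes from 2.23 Å through 2.74 Å at the saddle to 3.04 Å. C4-N2 moves from 2.28 Å in the transition structure to 1.52 Å in the product form. In the reactant form Au5-C1 is 2.23 Å, at the transition state 2.08 Å, in the product form 2.04 Å. Au5-C3 is 2.03 Å in the reactant form, 2.03 Å at the saddle and 2.04 Å in the product form. C1-C4 runs from 1.23 Å in the reactant form to 1.26 Å at the transition state and to 1.33 Å in the product form. Now the angles. The angle Au5-C1-C4 reads 108° at the saddle point, against 74° in the reactant form and 127° in the product form. The angle C3-Au5-C1 moves from 171° at the saddle to 177° in the product form.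

Then the energies. OrbMol v2 aims to copy ωB97M-V/def2-TZVPD, and a small network taught at this level on like steps corrected the electronic energies. The electronic energies hold no zero-point energy. Barriers count from the starting minimum, in gas-phase electronic energy. The step has to clear a 15.3 kcal/mol barrier. The path started from one starting conformer. The second minimum sits 7.1 kcal/mol below the first.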